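`CCC(=O)c1cccc[c:3]1[O:9]/[C:7](C)=[N:1]/C>>CCC(=O)c1cccc[c:3]1[N:1](C)[C:7](C)=[O:9]`

`COc1cccc[c:3]1[O:9]/[C:7](C)=[N:1]/C>>COc1cccc[c:3]1[N:1](C)[C:7](C)=[O:9]`

The two reactions drawn here belong to one class: read from left to right, each is a Chapman rearrangement.

The single change between the two structures is one substituent on the benzene ring: the propanoyl member carries a propanoyl group at the position where the methoxy member carries a methoxy group. In each reactant this group stands on the ring carbon bonded to C3. It sits next to a reacting atom, on a carbon that neither gains nor loses a bond. In the propanoyl member the ring is joined to the carbonyl carbon of the group, which also bears an ethyl chain; in the methoxy member the ring is joined to the oxygen of the group, which also bears a methyl group.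

Each reactant is an aryl imidate. The ring carbon C3 carries O9, O9 is joined to C7, and C7 bears a methyl group and is double-bonded to N1, which carries a methyl group of its own. The labelled atoms and the bonds that change are the same in both reactions. C3-N1 forms and C3-O9 breaks. O9-C7 rises to a double bond, and C7-N1 drops to a single bond.

Each product is a tertiary amide: N1 carries the ring, its methyl group and C7, and C7 holds O9 as its carbonyl oxygen and keeps its methyl group. The propanoyl or methoxy group stands on the ring carbon next to C3, now beside the amide nitrogen N1.

A gap is called only where it is larger than 1.0 kcal/mol; each structure is the one optimised in the gas phase, and the solvent model is laid on it by a single point; the zero of both barriers is the reactant at its lowest located minimum; the barriers are told in electronic energy, all of them at B3LYP-D3(BJ)/def2-SVP.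

The barriers in the gas phase are 33.7 kcal/mol for the propanoyl member and 41.6 kcal/mol for the methoxy member; between the two lies a gap of 7.9 kcal/mol, the propanoyl member being the lower.

The propanoyl member's barrier stands at 33.2 kcal/mol and the methoxy member's at 40.2 kcal/mol in a conductor-like polarizable continuum model of acetonitrile; between the two lies a gap of 7.0 kcal/mol, the propanoyl member being the lower.

Going from the gas phase to the conductor-like model of acetonitrile, the barrier of the propanoyl member moves by -0.5 kcal/mol, that of the methoxy member by -1.4 kcal/mol; taken as the methoxy member's barrier less the propanoyl member's, the gap is +7.9 kcal/mol in the gas phase and +7.0 kcal/mol in the conductor-like model of acetonitrile, a move of 0.9 kcal/mol.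

With 178 pairs of 132 reactions of this class counted, the same change of medium moves a barrier by 2.1 kcal/mol in the median and a pair's gap by 0.7 kcal/mol, sizes without sign; eight of ten gaps move by 1.6 kcal/mol or less; counted over the 99 pairs whose gap is called in the gas phase: the same order in the conductor-like model of acetonitrile in 77, the other order in none, too close to call in 22; this pair is among those counted.

For a further pair of this class, the gap in the gas phase stands for the gap in the conductor-like model of acetonitrile, give or take 1.6 kcal/mol in eight cases of ten; against a gap's 0.7 kcal/mol, a barrier's own median move is 2.1 kcal/mol: twice as much or more; the 1.6 kcal/mol comes from the spread of the gaps' moves and holds nothing of the error of the continuum model.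

Worked on this pair: a move of 0.9 kcal/mol, within the 1.6 kcal/mol that eight of ten keep; and the order stands: the lower barrier is the propanoyl member's in the gas phase and in the conductor-like model of acetonitrile.

How often such an estimate holds was counted on some computed cases of the class; for further cases it may hold less often.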